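Here is the molecule: `c12c[cH:3][c:1](cc1sc(n2)-c1ccc(cc1F)CN1CC(C1)C(=O)O)[C:2](=[O:6])[N:7]1[CH2:5]CS[C@H:4]1C`. Start at the acid end, where a carboxylic acid sits on a four-membered nitrogen ring. That ring nitrogen carries a methylene leading to a benzene ring with a fluorine, and this ring joins the five-membered sulfur and nitrogen ring of a fused bicycle. On the benzene half of the bicycle stands C1, which carries the carbonyl carbon C2 with its oxygen O6. C2 is bonded to N7 of a saturated five-membered ring that also holds a sulfur, C4 with its methyl, and C5. The moving part is C2-N7. No bond forms or breaks: this is a rotation about the bond from carbon to nitrogen in a tertiary amide. Before the turn C4 stands on the side of O6, and after the turn C5 does. A neural network potential named OrbMol v2 provided both geometries and energies.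

The forecaster saw that turning C2-N7 broke the donation of the nitrogen lone pair into the carbonyl, and took that loss as the source of the barrier. The aryl group competed with the nitrogen for the carbonyl, the gas phase gave no help to the charge-separated planar form, and the sulfur on C4 made the nitrogen a poorer donor, all of which pointed to a barrier lower than in a simple dialkyl amide. Crowding from the methyl on C4 strained the planar amide as well, and the forecaster reckoned that the saddle point released part of it, with the nitrogen pyramidal there. The end form was judged a little higher than the start, as the branched C4 had to leave the carbonyl oxygen and face the aryl ring. That penalty seemed minor, given that the aryl ring could twist and the methyl could tilt away. At the transition state the forecaster pictured C2-N7 losing its partial double character and stretching to almost a single bond between a carbonyl carbon and an amine nitrogen.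

Barriers count from the starting form, as gas-phase electronic energy. The turn takes a climb of 9.7 kcal/mol to the saddle point. The barrier rests on a single starting conformer. The guess of 14.0 kcal/mol for the barrier lay 4.3 kcal/mol too high. The step ends 5.0 kcal/mol above its start. That leaves a return barrier of 4.7 kcal/mol. The forecast of 0.8 kcal/mol for the end minus the start was 4.2 kcal/mol too low. C2-N7 is 1.37 Å before the turn, 1.45 Å in the transition state and 1.39 Å after the turn. For the axis at the saddle point the guess was 1.44 Å, 0.01 Å too short. The angle sum at N7 goes from 356° before the turn to about 330° at the saddle point and to 346° after the turn. C2-C1 turns as well on the way. The tilt about C2-C1, counted from flat, goes from about 50° before the turn to about 0° in the transition structure and to about 50° after the turn. The torsion angle O6-C2-N7-C5 moves from about 160° before the turn to 59° in the transition state and to about 0° after the turn. The torsion O6-C2-N7-C4 runs from about 0° through -61° in the transition state to about -135°. At the saddle point C4 and C5 straddle the carbonyl plane and lean toward O6. Only one of the two ways over the top was calculated. At the saddle point C2-C1 is 1.49 Å; it is 1.50 Å before the turn and 1.50 Å after the turn. C2-O6 runs from 1.22 Å through 1.21 Å in the transition structure to 1.22 Å. The potential mimics ωB97M-V/def2-TZVPD.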